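Which bonds have to be made and broken in `[CH2:6]=[O+:1][O-:5].O=C1CCC[CH:9]=[C:8]1Cl>>O=C1CCC[C@@H:9]2[CH2:6][O:1][O:5][C@:8]12Cl`? Two have to be made: C6-C9 and O5-C8. None has to be broken outright, and you can check that by reading the drawing atom by atom. C6-O1 drops to a single bond. C9-C8 drops to a single bond. So every change sits on the same five atoms.

What does the left side hold? One molecule is a chain of three atoms: the methylene carbon C6, doubly bonded to O1, and O1 singly bonded to O5. O1 bears a formal positive charge and O5 a formal negative charge. The other molecule is a six-membered carbon ring with a ketone group. Its carbon-carbon double bond joins C8 and C9. C8 carries a chlorine and stands next to the ketone carbon; C9 carries a hydrogen and stands next to a ring methylene.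

Which end of the chain goes to which ring carbon? The drawn product tells you: the methylene carbon C6 is bonded to C9, and the oxygen O5 is bonded to C8. C8 now holds chlorine, O5, C9 and the ketone carbon; C9 holds C6, C8, its hydrogen and the ring methylene. What ring do you get? Walk round from C9 through C6, O1, O5 and C8 and back to C9: that is a five-membered ring with two neighbouring oxygens, and it shares the C9-C8 bond with the six-membered ring. O1 and O5 stay bonded to each other, and neither bears a formal charge in the product. The ketone group stays as drawn. C8 and C9 are both drawn with a defined configuration. The calculation treats all of this as one step, with one saddle point between the complex of the two molecules and the product.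

How high is the barrier at that saddle point?

Energies are electronic, at B3LYP-D3(BJ)/def2-SVP; the barrier is counted from the complex of the two partners; each number in a solvent rests on single points at the gas-phase geometries and is set against the gas phase; 0.5 kcal/mol or less counts as about the same. The calculation finds a barrier of 2.7 kcal/mol in the gas phase. That transition state has the exo shape. With the conductor-like model, acetonitrile raises the barrier by 0.9 kcal/mol; toluene raises it by 0.4 kcal/mol: the second counts as about the same as in the gas phase. With SMD, acetonitrile raises the barrier by 0.5 kcal/mol; toluene raises it by 0.1 kcal/mol: both count as about the same as in the gas phase. Which of the two continuum models is used, the conductor-like one or SMD, moves the barrier by no more than 0.5 kcal/mol for either solvent. By charge is meant the IAO charge. The labelled atoms are the methylene carbon C6, the middle oxygen O1 and the end oxygen O5 of the chain, the chlorine-bearing ring carbon C8 and its hydrogen-bearing ring neighbour C9; C6-C9 and O5-C8 form at them, C6-O1 drops to a single bond and C9-C8 drops to a single bond. Signs aside, the labelled atoms bear about as much charge at the transition state as at the reactant end of the path. Of every 100 steps computed alike whose labelled atoms bear about as much charge, signs aside, at the transition state, acetonitrile in the conductor-like model lowers the barrier in 54, leaves it about the same in 33 and raises it in 13: this step is one of the 13 with the higher barrier; in SMD acetonitrile leaves this step's barrier about the same.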